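`CC(=O)[N-:3][N+:4](C)=[CH2:1].CS(=O)(=O)/[CH:2]=[CH:7]/C>>CC(=O)[N:3]1[N:4](C)[CH2:1][C@@H:2](S(C)(=O)=O)[C@@H:7]1C`

`CC(=O)[N-:3][N+:4](C)=[CH2:1].C/[CH:7]=[CH:2]/C=O>>CC(=O)[N:3]1[N:4](C)[CH2:1][C@@H:2](C=O)[C@@H:7]1C`

The two reactions shown share their class: either one, taken from left to right as drawn, is a 1,3-dipolar cycloaddition of an azomethine imine to an alkene.

The single change between the two structures lies on the alkene: the methylsulfonyl member has a methylsulfonyl group on C2, and the formyl member has a formyl group on C2. On the left-hand side of each reaction stand two molecules. One, the same in both members, is the azomethine imine: a methylene carbon, C1, is double-bonded to N4, which carries a methyl group and a formal positive charge, and N4 is bonded to N3, which carries an acetyl group and a formal negative charge. The other is the alkene, with a double bond C2-C7 and a methyl group on C7. On the right-hand side of each reaction stands one molecule, a five-membered ring of N3, N4, C1, C2 and C7 with no formal charges. The right-hand side has two bonds that the left-hand side lacks: C1-C2 forms and N3-C7 forms. C1-N4 drops to a single bond, and C2-C7 drops to a single bond. The changed group sits directly on C2, an atom whose bonds change: on the left-hand side this is an alkene carbon, on the right-hand side a ring carbon next to C1 and C7.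

Right-hand side less left-hand side, taken between the separate, relaxed molecules of the two sides: that is either member's reaction energy; a difference of 1.0 kcal/mol or less is too close to call; above that, the lower reaction energy is the more negative or less positive one; the structures of reactants and products were optimised once, in the gas phase, and both media use them; what is compared throughout is the electronic reaction energy at B3LYP-D3(BJ)/def2-SVP. The methylsulfonyl member's reaction energy in the gas phase amounts to -50.7 kcal/mol, the formyl member's to -42.8 kcal/mol; the methylsulfonyl member's reaction energy is the lower of the two, by 7.9 kcal/mol. In a conductor-like polarizable continuum model of toluene the methylsulfonyl member shows a reaction energy of -49.3 kcal/mol, the formyl member one of -40.9 kcal/mol; the difference comes to 8.4 kcal/mol, and the lower value belongs to the methylsulfonyl member. The difference, the formyl member's reaction energy less the methylsulfonyl member's, is what a formal exchange would cost or give: the formyl member's reaction forwards together with the methylsulfonyl member's backwards. As the medium changes, the methylsulfonyl member's reaction energy shifts by +1.4 kcal/mol, the formyl member's by +1.9 kcal/mol; the difference reads +7.9 kcal/mol in the gas phase and +8.4 kcal/mol in the conductor-like model of toluene and so changes by 0.5 kcal/mol. In this class, where 113 pairs of 146 reactions are counted, the median sizes are 2.3 kcal/mol for the shift of a reaction energy and 0.5 kcal/mol for the change of a difference; in eight pairs out of ten the change stays at 0.8 kcal/mol or less; a lower member can be named in the gas phase in 82 pairs: in the conductor-like model of toluene the same member is lower in 75, the other in none, and the call is too close in 7; that count includes this pair. Looking ahead to the next pair of this class, the difference in the gas phase is kept as the estimate in the conductor-like model of toluene, with 0.8 kcal/mol either way covering eight cases out of ten; the lower member stays the lower in 75 of 82 pairs that can be ranked; one reaction energy alone shifts by 2.3 kcal/mol in the median, at least double the 0.5 kcal/mol of a difference; the counts compare one setting with the other and give no verdict on the continuum model. This pair's own difference changes by 0.5 kcal/mol between the two settings, within the rule's 0.8 kcal/mol; the methylsulfonyl member stays the lower member, in the gas phase and in the conductor-like model of toluene.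

How often such an estimate holds was counted on some computed cases of the class; for further cases it may hold less often.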